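On the left of `COCC[C:2]#[CH:5].C[BH:4]C>>COCC[C:2](=[CH2:5])[B:4](C)C`, C5 is the terminal alkyne carbon and carries one hydrogen, C2 carries a two-carbon chain ending in a methoxy group, and B4 carries two methyl groups and H4. On the right, boron stands on C2 and the former H4 stands on C5. C2-C5 is drawn triple on the left and double on the right. C2-B4 and C5-H4 are new bonds, and B4-H4 breaks.

The step drawn here, read from left to right, is a hydroboration of an alkyne by a free monomeric borane, boron and hydrogen adding to one side over four centres.

One saddle point lies between these two ends, and several questions about it are open. How high is it? What number does it carry in each kind of energy, from the bare electronic energy through to free energy? What do other levels of theory give on the same structures? And where does the product lie relative to the start of the path?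

What follows is electronic energy at ωB97M-V/def2-TZVP on geometries from B3LYP-D3(BJ)/def2-SVP in the gas phase wherever nothing else is named, with each barrier counted from the complex of the two partners. On this footing the saddle point carries a 5.8 kcal/mol barrier in electronic energy above the complex of the two partners at ωB97M-V/def2-TZVP//B3LYP-D3(BJ)/def2-SVP in the gas phase.

Zero-point energy comes in next, and the same saddle point then carries a 6.5 kcal/mol barrier in electronic energy with zero-point energy above the complex of the two partners at ωB97M-V/def2-TZVP//B3LYP-D3(BJ)/def2-SVP in the gas phase. For enthalpy the calculation has a 5.3 kcal/mol barrier in enthalpy above the complex of the two partners at ωB97M-V/def2-TZVP//B3LYP-D3(BJ)/def2-SVP in the gas phase. The free energy of the saddle point comes out as an 8.3 kcal/mol barrier in free energy (harmonic, 1 atm) above the complex of the two partners at ωB97M-V/def2-TZVP//B3LYP-D3(BJ)/def2-SVP in the gas phase.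

The treatment of low modes after Grimme gives each vibration an entropy between that of a harmonic oscillator and that of a free rotor, closer to the rotor the softer the vibration, while zero-point energy and enthalpy stay harmonic. With that treatment the calculation has a 7.8 kcal/mol barrier in free energy (low modes after Grimme, 1 atm) above the complex of the two partners at ωB97M-V/def2-TZVP//B3LYP-D3(BJ)/def2-SVP in the gas phase.

The standard state remains. For the harmonic treatment the saddle point carries an 8.3 kcal/mol barrier in free energy (harmonic, 1 M) above the complex of the two partners at ωB97M-V/def2-TZVP//B3LYP-D3(BJ)/def2-SVP in the gas phase. For low modes after Grimme the counterpart is a 7.8 kcal/mol barrier in free energy (low modes after Grimme, 1 M) above the complex of the two partners at ωB97M-V/def2-TZVP//B3LYP-D3(BJ)/def2-SVP in the gas phase.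

The level of theory can be varied on one set of structures. Keeping the structures of the saddle point and of the minima on both sides as B3LYP-D3(BJ)/def2-SVP gave them, the barrier in electronic energy above the complex of the two partners in the gas phase is 5.1 kcal/mol at B3LYP-D3(BJ)/def2-SVP, 7.0 kcal/mol at B3LYP/6-31G(d), 6.8 kcal/mol at M06-2X/6-311+G(d,p) and 5.8 kcal/mol at ωB97M-V/def2-TZVP. Set against the geometry's own level, in electronic energy in the gas phase, the change from B3LYP-D3(BJ)/def2-SVP to B3LYP/6-31G(d)//B3LYP-D3(BJ)/def2-SVP raises the barrier, counted from the complex of the two partners, by 1.9 kcal/mol. Likewise, in electronic energy in the gas phase, the change from B3LYP-D3(BJ)/def2-SVP to M06-2X/6-311+G(d,p)//B3LYP-D3(BJ)/def2-SVP raises the barrier, counted from the complex of the two partners, by 1.7 kcal/mol.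

The step closes with a -46.3 kcal/mol reaction energy in electronic energy between the minima at the two ends of the path at B3LYP-D3(BJ)/def2-SVP in the gas phase. The path also shows a -43.2 kcal/mol reaction energy in electronic energy between the minima at the two ends of the path at ωB97M-V/def2-TZVP//B3LYP-D3(BJ)/def2-SVP in the gas phase.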